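`N#CC[N:7]=[N+:4]=[N-:6].C[C:1](C)=[CH2:2]>>C[C:1]1(C)[N:7](CC#N)[N:4]=[N:6][CH2:2]1`

`N#CC[N:7]=[N+:4]=[N-:6].CS(=O)(=O)[C:1](C)=[CH2:2]>>CS(=O)(=O)[C@:1]1(C)[N:7](CC#N)[N:4]=[N:6][CH2:2]1`

The pair shown is made of two reactions of a single class: each time, from left to right as drawn, a 1,3-dipolar cycloaddition of an azide to an alkene.

The single change between the two structures is one group on C1: the methyl member has a methyl group there, the methylsulfonyl member a methylsulfonyl group. The left-hand side of each reaction holds two molecules. One is the same azide in both members, a chain of N7, N4 and N6 with a cyanomethyl group on N7, a positive formal charge on N4 and a negative one on N6. The other is an alkene in which C1 is doubly bonded to the methylene carbon C2; besides the changed group, C1 bears a methyl group. The right-hand side holds one molecule, with a ring of five atoms: C1, N7, N4, N6 and C2, and no formal charges. The bonds that the right-hand side has and the left-hand side has not are N7-C1 and N6-C2. No bond is gone between any two atoms, but C1-C2 drops to a single bond, and N7-N4 drops to a single bond. The changed group sits directly on C1, an atom whose bonds change: on the left-hand side at one end of the alkene double bond, on the right-hand side on the ring carbon that carries the new bond to N7.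

The structures of reactants and products were optimised once, at B3LYP-D3(BJ)/def2-SVP, and both levels use them; right-hand side less left-hand side, taken between the separate, relaxed molecules of the two sides: that is either member's reaction energy; reaction energies are ranked with their signs, the more negative being the lower, and not ranked at 1.0 kcal/mol or less apart; neither the kind of energy nor the medium changes: each number is an electronic reaction energy in the gas phase. The methyl member has a reaction energy of -30.1 kcal/mol at B3LYP-D3(BJ)/def2-SVP, the methylsulfonyl member one of -35.2 kcal/mol; the difference comes to 5.1 kcal/mol, and the lower value belongs to the methylsulfonyl member. At B3LYP-D3(BJ)/def2-TZVP, -23.0 kcal/mol is computed as the reaction energy of the methyl member, -24.8 kcal/mol as that of the methylsulfonyl member; the methylsulfonyl member's reaction energy is the lower of the two, by 1.8 kcal/mol. The difference, the methylsulfonyl member's reaction energy less the methyl member's, is what a formal exchange would cost or give: the methylsulfonyl member's reaction forwards together with the methyl member's backwards. The shifts from B3LYP-D3(BJ)/def2-SVP to B3LYP-D3(BJ)/def2-TZVP are +7.1 kcal/mol (the methyl member) and +10.4 kcal/mol (the methylsulfonyl member): the difference goes from -5.1 kcal/mol to -1.8 kcal/mol, a change of 3.3 kcal/mol. For this class the count runs over 837 pairs, which draw on 758 reactions: by size, reaction energies shift by 6.8 kcal/mol in the median and differences change by 0.5 kcal/mol; eight in ten differences change by no more than 1.0 kcal/mol; a lower member is named at B3LYP-D3(BJ)/def2-SVP in 574 pairs; at B3LYP-D3(BJ)/def2-TZVP that member stays lower in 490, gives way in 1, and the call is too close in 83; this pair is one of the pairs counted for the class. On a further pair from this class, carry the difference at B3LYP-D3(BJ)/def2-SVP over unchanged; eight times out of ten the difference at B3LYP-D3(BJ)/def2-TZVP lies within 1.0 kcal/mol of that; the lower member stays the lower in 490 of 574 pairs that can be ranked; a difference changes by 0.5 kcal/mol in the median, a reaction energy on its own shifts by 6.8 kcal/mol: at least twice as much; what is measured is the change of level, not the error of either level. Carried over unchanged, this pair's difference would be off by 3.3 kcal/mol, outside the 1.0 kcal/mol allowed; at B3LYP-D3(BJ)/def2-SVP as at B3LYP-D3(BJ)/def2-TZVP, the lower reaction energy belongs to the methylsulfonyl member.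

How often such an estimate holds was counted on some computed cases of the class; for further cases it may hold less often.

With the geometries unchanged, a better level, ωB97M-V/def2-TZVP, gives reaction energies of -32.7 kcal/mol for the methyl member and -33.6 kcal/mol for the methylsulfonyl member.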